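The groups next to the metal are the place to start, in this step: `CC1(C)CN(C2=CCCC2=O)c2cc([C:5](C)=[O:3])ccc2S1.[MnH:4]<-1<-2(<-[C-]#[O+])(<-[C-]#[O+])<-[P:1](C)(C)CC[NH:6]1CC[P:8]2(C)C>>CC1(C)CN(C2=CCCC2=O)c2cc([C@@H:5](C)[O-:3])ccc2S1.[Mn+:4]<-1<-2(<-[NH:6](CC[P:8]1(C)C)CC[P:1]2(C)C)(<-[C-]#[O+])<-[C-]#[O+]`

The ligands on Mn4 at the start include two carbon monoxide ligands and an amine pincer with two dimethylphosphino arms. Mn4 also holds the hydride H4, and N6 carries H6. In the partner, C5 is bonded to O3, to a methyl group and to a benzene ring fused to a six-membered ring containing sulfur and nitrogen, and that nitrogen also bears a five-membered enone ring. Geometries and energies stem from OrbMol v2, a neural network potential. At the start the two drawn molecules make up one complex. The step is a hydride transfer from manganese to a carbonyl carbon, which gives an ion pair. In the drawing C5-H4 forms, and Mn4-H4 breaks.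

The forecaster was given the drawing, the kind of step, the method and a note on the starting form, but no number. The forecaster judged the hydride on Mn4 strongly activated, with good donors in the phosphine arms and the amine, and open to approach past the small methyl groups on phosphorus. It reasoned that C5 was only a moderate electrophile, an aryl methyl ketone conjugated with the ring, with the sulfur para to the acetyl group adding a little density, and that transfer would cost that conjugation. It expected N6-H6 to help strongly through a hydrogen bond to O3 as charge built there, in the saddle point and the product alike. It judged charge separation in the gas phase the main penalty, with the cationic metal fragment and the alkoxide held together only by electrostatic attraction, that hydrogen bond and the pull of the vacant site on Mn4 on the oxygen. It therefore expected the tight pair to lie moderately uphill, and it expected a modest barrier, since the ketone already lay docked at the start. Because the step ran uphill, it reasoned, the saddle would be somewhat late.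

The calculation comes next, beginning with the energies. OrbMol v2 approximates ωB97M-V/def2-TZVPD; a small network taught at this level on like steps corrected its electronic energies. The complex was taken as a singlet at all three points. Barriers count from the starting minimum, as gas-phase electronic energy. The step climbs to a saddle point 8.6 kcal/mol above the start. Only one starting arrangement and conformer of the partners was followed. On the barrier the forecaster offered 13.0 kcal/mol, which is 4.4 kcal/mol too high. The second minimum sits 4.4 kcal/mol above the first. The forecast of 7.0 kcal/mol for the end minus the start turned out 2.6 kcal/mol too high. Zero-point energy is not part of the electronic energies, and a hydrogen moves in this step.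

The geometry completes the answer. C5-H4 measures 1.64 Å at the saddle, and the guess for C5-H4 in the transition state, 1.55 Å, came out 0.09 Å too short. Mn4-H4 comes to 1.71 Å at the saddle, and the guess for Mn4-H4 in the transition state, 1.80 Å, proved 0.09 Å too long. The angle Mn4-H4-C5 measures 151° at the transition state. N6-H6 is 1.03 Å in the transition structure, and at the saddle point O3···H6 measures 1.73 Å. The step ends at an ion pair, in which O3 is held by H6 on N6. At the end H4 still bridges to Mn4, although the drawing gives no bond. Bond lengths at the start and the end are left out, as too few were checked.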